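`C[C:4](=[O:2])[C@H:6](C1CC1)[Si:7](C)(C)C`

Two bonds to keep in view, Si7-O2 and Si7-C6, in this reaction: `C[C:4](=[O:2])[C@H:6](C1CC1)[Si:7](C)(C)C>>C/[C:4]([O:2][Si:7](C)(C)C)=[CH:6]\C1CC1`.

As drawn, from left to right, this step is a 1,3-shift of a silyl group from carbon to oxygen.

Left side: a ketone, `C[C:4](=[O:2])[C@H:6](C1CC1)[Si:7](C)(C)C`. C4 is the carbonyl carbon, double-bonded to O2, and it carries a methyl group and C6. C6 is a stereocentre as drawn, and its four substituents are one hydrogen, a cyclopropyl group, C4 and Si7. Si7 is the silicon of a trimethylsilyl group, bonded to three methyl groups and C6. O2 has C4 as its one partner.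

Right side: a silyl enol ether, `C/[C:4](=[CH:6]\C1CC1)[O:2][Si:7](C)(C)C`. Si7-O2 is the new bond, and Si7-C6 is lost. O2 now bridges C4 and Si7. C4-O2 drops to a single bond, and C6-C4 rises to a double bond. C6 is now an alkene carbon with one hydrogen and the cyclopropyl group, and the drawn stereocentre there is gone. Across the double bond, as drawn, the methyl group on C4 and the cyclopropyl group on C6 stand on the same side, with O2 opposite the cyclopropyl group.

The comparison is of electronic energies in the gas phase; one set of geometries, optimised at B3LYP-D3(BJ)/def2-SVP, serves both levels; reaction energies are differences between the reactant and the product, each at its lowest located minimum.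

This step's reaction energy is -8.7 kcal/mol at B3LYP-D3(BJ)/def2-SVP and -11.6 kcal/mol at B3LYP-D3(BJ)/def2-TZVP; that is a shift of -2.9 kcal/mol.

Among the 203 steps counted for this class, shifts run from -3.3 kcal/mol to -1.8 kcal/mol in eight cases of ten, with a median of -2.5 kcal/mol; among those counted, this step lies inside that span.

With a further step of this class in hand, take 2.5 kcal/mol off the value at B3LYP-D3(BJ)/def2-SVP, and the result estimates its reaction energy at B3LYP-D3(BJ)/def2-TZVP; the margin is 0.8 kcal/mol, that span's farthest reach from its median; that margin is on the change of level alone.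

This step by the rule: -8.7 kcal/mol less 2.5 kcal/mol comes to -11.2 kcal/mol, against -11.6 kcal/mol at B3LYP-D3(BJ)/def2-TZVP; 0.4 kcal/mol apart, inside the margin.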